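`N#Cc1ccc([C@@H:3]2[CH:1]=[CH:8][CH2:6]2)cc1>>N#Cc1ccc(/[CH:3]=[CH:1]/[CH:8]=[CH2:6])cc1`

`c1ccc(C[C@H:3]2[CH:1]=[CH:8][CH2:6]2)cc1>>c1ccc(C/[CH:3]=[CH:1]/[CH:8]=[CH2:6])cc1`

The two reactions drawn here belong to one class: read from left to right, each is an electrocyclic ring opening of a cyclobutene.

The 4-cyanophenyl member and the benzyl member share one core: a cyclobutene, a four-membered carbon ring with one double bond. Going round the ring, its atoms are C3, C1, C8 and C6, and C1-C8 is the double bond. C1 and C8 each carry one hydrogen, C6 is a methylene, and C3 carries one hydrogen and the group. The bond changes are the same in both reactions. C3-C6 breaks, so the ring opens. C1-C8 drops to a single bond, C3-C1 rises to a double bond, and C8-C6 rises to a double bond. The one thing changed is the group on C3, and C3 is one end of the bond that breaks, so the group sits directly on a reacting atom. In the 4-cyanophenyl member, a benzene ring is bonded straight to C3, with a cyano group at the ring position opposite that attachment. In the benzyl member, a methylene stands between C3 and a plain phenyl ring. Each product is an open-chain conjugated diene running C3, C1, C8, C6, with a terminal methylene at C6, the group still on C3, and a trans arrangement drawn at C3-C1.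

The zero of both barriers is the reactant at its lowest located minimum; every barrier below is computed at B3LYP-D3(BJ)/def2-SVP in the gas phase; gaps of 1.0 kcal/mol or less are left uncalled; both kinds of energy rest on the geometries computed at B3LYP-D3(BJ)/def2-SVP, and the harmonic frequencies are computed there too; the free energies are for 298.15 K, each molecule taken as an ideal gas at 1 atm.

In electronic energy the calculation gives 27.6 kcal/mol for the 4-cyanophenyl member and 33.4 kcal/mol for the benzyl member; the 4-cyanophenyl member's is the lower by 5.8 kcal/mol.

For the 4-cyanophenyl member the barrier in free energy is 26.3 kcal/mol, for the benzyl member it is 31.1 kcal/mol: the two lie 4.8 kcal/mol apart, and the 4-cyanophenyl member has the lower barrier.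

The barriers move by -1.3 kcal/mol for the 4-cyanophenyl member and by -2.3 kcal/mol for the benzyl member between electronic energy and free energy; the benzyl member's barrier less the 4-cyanophenyl member's makes a gap of +5.8 kcal/mol before the change and of +4.8 kcal/mol after, a move of 1.0 kcal/mol.

Taking the counted pairs of the class together, 177 pairs of 120 reactions, a single barrier moves by a median of 1.7 kcal/mol, the gap of a pair by a median of 0.4 kcal/mol, signs left aside; eight of ten gaps stay within 0.7 kcal/mol; of the 110 pairs whose gap is called in electronic energy, the order in free energy is the same in 100, the reverse in none and too close to call in 10; the count takes in this pair too.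

With a further pair of the class in view, carry the gap over from electronic energy to free energy unchanged and allow 0.7 kcal/mol, which covers eight cases of ten; a single barrier is another matter: its median move, 1.7 kcal/mol, is at least twice the gap's, 0.4 kcal/mol; how true the harmonic treatment is lies outside these numbers.

For this pair the gap's move is 1.0 kcal/mol: beyond the 0.7 kcal/mol that covers eight cases of ten; and the order stands: the lower barrier is the 4-cyanophenyl member's in electronic energy and in free energy.

How often such an estimate holds was counted on some computed cases of the class; for further cases it may hold less often.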